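`O[C@@H]1CN=[CH:9][O:7][CH2:3]1`

What has to happen to this six-membered ring, and how far does its barrier depend on the kind of calculation?

The bonds to be made and broken, C9-H3, C3-H3 and O7-C9, are named from the atom labels in the reaction as drawn, H3 being a hydrogen that starts on C3: `O[C@@H]1CN=[CH:9][O:7][CH2:3]1>>O[C@H](CN=[CH2:9])[CH:3]=[O:7]`. The steps of one class all share one pattern of changing bonds between the same elements; in this step a carbon-hydrogen bond forms, a carbon-hydrogen bond breaks, a carbon-oxygen bond breaks and a carbon-oxygen single bond becomes a double bond; the members are steps that start from one molecule, taken from two public data sets and computed anew. In the steps of one class the same bonds change and the same ones share an atom; the members have at most 9 non-hydrogen atoms.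

The reactant is a six-membered ring holding one oxygen and one nitrogen. O7 is the ring oxygen, bonded to C3 and to C9. C9 bears one hydrogen and a double bond to the ring nitrogen. From that nitrogen the ring runs through a methylene carbon to the carbon with the hydroxyl group, a stereocentre, and on to C3, a ring methylene carbon whose two hydrogens include H3. Now read the changes off the labels. C9-H3 forms and C3-H3 breaks. O7-C9 breaks, and this opens the ring. C3-O7 rises to a double bond. The product is an open chain with an aldehyde group at one end, where C3 now bears one hydrogen and the doubly bonded O7, and a methylene end at the other, where C9 bears two hydrogens and its double bond to nitrogen.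

Electronic energies in the gas phase, barriers from the minimum at the reactant end of the path; both levels on geometries from B3LYP-D3(BJ)/def2-SVP. 88.4 kcal/mol at M06-2X/def2-TZVP, 85.7 kcal/mol at ωB97M-V/def2-TZVP: this step's barrier moves by -2.7 kcal/mol between the two. Over 64 steps of the class, computed alike, that change has a median of -2.3 kcal/mol; its middle eight tenths run from -2.9 kcal/mol to -1.5 kcal/mol: this step lies inside that span. For a next step of this class computed alike, add the class's median to its barrier at M06-2X/def2-TZVP and allow 0.8 kcal/mol either way for the barrier at ωB97M-V/def2-TZVP: eight of ten or more of the counted steps lay inside. Left as it stands, this step's 88.4 kcal/mol at M06-2X/def2-TZVP lies 2.7 kcal/mol from its barrier at ωB97M-V/def2-TZVP; adding the median gives 86.1 kcal/mol and leaves 0.4 kcal/mol: within the allowance. The 64 steps counted include this step.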